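How high is the barrier for handing a hydride from manganese to a ketone, and where does the path end? The answer starts from the drawing of the step: `Nc1cc(-c2cc3c(s2)C2(CCCCC2)CC[C:6]3=[O:2])ccn1.[MnH:4]<-1<-2(<-[P:1](C)(CC[NH:5]1CC[P:3]2(C)C)C)(<-[C-]#[O+])<-[C-]#[O+]>>[Mn+:4]<-1<-2(<-[C-]#[O+])(<-[C-]#[O+])<-[P:3](C)(CC[NH:5]1CC[P:1]2(C)C)C.Nc1cc(-c2cc3c(s2)C2(CCCCC2)CC[C@@H:6]3[O-:2])ccn1`

What happens here is the shift of a hydride from a pincer complex of manganese to a carbonyl group, as far as the ion pair. The first partner is the ketone: C6 carries O2 and belongs to a six-membered ring fused to a thiophene. That thiophene bears an aminopyridine group, and a cyclohexane ring joins the six-membered ring at a spiro centre. Behind both energies and geometries stands a neural network potential, OrbMol v2. The second partner is the metal complex. At the start Mn4 bears two carbon monoxide ligands and an amine pincer with two dimethylphosphino arms. Two further atoms matter here: H4 sits on Mn4 as the hydride, and H5 sits on N5, which is bonded to Mn4. In the drawing C6-H4 forms, and Mn4-H4 breaks. On the product side C6 carries the former H4 and a charged O2, while Mn4 carries a positive charge and H5 is still drawn on N5.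

The drawing leaves questions open. Do the partners meet before the hydride moves? Which spin state applies? Does H5 take part? Does H4 part from the metal entirely?

The two molecules lie together as a single complex at the start. All three points were computed with paired spins, as a singlet. The shape comes next. No bond lengths are given for the start and the end, as too few were checked. The moving hydrogen is the first thing to read. C6-H4 comes to 1.58 Å in the transition state, and Mn4-H4 is 1.75 Å at the transition state. The angle Mn4-H4-C6 measures 154° at the saddle point. The pair around H5 follows. O2···H5 is 1.69 Å in the transition structure, and at the transition state N5-H5 stands at 1.04 Å. O2-C6 comes to 1.26 Å in the transition structure. The pincer atoms complete the picture. At the saddle point Mn4-N5 measures 2.13 Å. Mn4-P1 is 2.26 Å at the saddle point, and Mn4-P3 is 2.25 Å at the transition state. The last point settles the remaining questions. The step ends at an ion pair, in which O2 is held by H5 on N5. It is not drawn, but at the end H4 is still held by Mn4 as well.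

Then the energies. OrbMol v2 approximates ωB97M-V/def2-TZVPD, and a small network trained at that level on like steps corrected the electronic energies. Zero-point energy is missing from the electronic energies, while a hydrogen moves in this step. Barriers count from the starting form, in gas-phase electronic energy. The path passes through a saddle point 12.1 kcal/mol above the start. Just one starting conformer and arrangement of the partners was followed. The step ends 9.6 kcal/mol above its start. The ion pair then faces 2.5 kcal/mol for the reverse step. In one direction, forward or back, the barrier lies near the error of the method. This is a single step of the cycle, from a complex taken as already formed.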